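How far along its path does the saddle point of this step lie, and does the step go with the others of its class?

Let us begin with what the drawing carries at the reacting atoms, and take the reaction just as it stands: `C/[N+:6]([CH2-:9])=[CH:7]/C#N.C[C:1](C=O)=[CH2:3]>>C[N:6]1[CH2:9][CH2:3][C@:1](C)(C=O)[C@@H:7]1C#N`. Look at one partner, the azomethine ylide `C/[N+:6]([CH2-:9])=[CH:7]/C#N`. Its central atom is N6, which carries a methyl group and a formal positive charge. On one side of N6 stands C9, a methylene end with a formal negative charge and two hydrogens. On the other side stands C7, joined to N6 by a double bond as drawn, and C7 bears one hydrogen and a cyano group. The two carbons that flank N6 are therefore unlike: one has only hydrogens on it, the other has a cyano group.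

Now the other partner, the alkene `C[C:1](C=O)=[CH2:3]`. C1 and C3 are joined by a double bond. C3 is a methylene end with two hydrogens. C1 has no hydrogen at all: it bears a methyl group and a formyl group, and so the carbon-oxygen double bond of that formyl group stands next to the reacting double bond.

The step drawn here, read from left to right, is a 1,3-dipolar cycloaddition of an azomethine ylide to an alkene.

Next, pair up the ends. Read the product, `C[N:6]1[CH2:9][CH2:3][C@:1](C)(C=O)[C@@H:7]1C#N`, and see which atoms have become neighbours. C7 is now bonded to C1, and C9 is now bonded to C3. So C7-C1 is a new bond and C9-C3 is a new bond: two bonds form in this one step, and the two partners become one molecule. C1-C3 and N6-C7 each drop to a single bond, and no bond breaks as drawn. Walk round the product from N6 through C9, C3, C1 and C7 and back to N6. That walk closes a five-membered ring with one nitrogen in it. The formal charges on N6 and C9 are gone in the product.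

The groups stay where they were. N6 keeps its methyl group, C7 keeps its cyano group, and C1 keeps its methyl and formyl groups, so C1 ends up with four carbon neighbours. The two new bonds are unlike as well: C7-C1 joins the carbon with the cyano group to the carbon with the methyl and formyl groups, while C9-C3 joins two methylene carbons. The transition state of this step has the exo shape, with the formyl group turned s-trans to the reacting C1-C3 double bond.

Counted from the complex of the two partners, the energies are electronic, at B3LYP-D3(BJ)/def2-SVP in the gas phase; how far a bond has come is measured by the share made of its change in Wiberg bond order from end to end of the path. This step's barrier is 8.5 kcal/mol and its reaction energy -35.2 kcal/mol. At the saddle point C7-C1 measures 2.67 Å (bond order 0.17) and C9-C3 measures 2.22 Å (bond order 0.37). The 258 steps of its class, computed alike, have a median of 27% for how far the two forming bonds have come at the saddle point, and eight of ten lie between 20% and 30%; here it is 28% on the mean: this step lies inside that span. Of these steps the half with a reaction energy of -43.0 kcal/mol or under has its saddle points at a median of 26%, the other half at 27%: within a point of each other: in this class the two halves do not part; this step is of the less downhill half. Three classes computed alike, in the order of their median reaction energies, each with that median and with the median of how far the bonds have come at its saddle points: this step's own class, 258 steps: -43.0 kcal/mol, 27%; 68 steps of the kind a [2+2] cycloaddition of two ketenes to a cyclobutane-1,3-dione: -27.8 kcal/mol, 39%; 333 steps of the kind a cheletropic loss of carbon monoxide from a cyclic ketone to a diene: +28.4 kcal/mol, 58%. Within 7 points of the median of this step's class: there lie eight of ten or more of its steps, and so much a next step of the class has to allow for. For steps of this kind the more reliable ωB97M-V/def2-TZVP puts the reaction energy about 9 kcal/mol lower than B3LYP-D3(BJ)/def2-SVP does, which would make it about -44 kcal/mol for this step. At ωB97M-V/def2-TZVP the median reaction energy for this step's class would be about -52 kcal/mol in place of -43.0 kcal/mol.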